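Look at the two molecules as drawn. In `C/[N:8]=[CH:9]/c1ccccc1Cl` the nitrogen N8 carries a methyl group, and the carbon C9 carries one hydrogen and a benzene ring with a chlorine on the ring position next to the point of attachment. Its partner is `[BH3-:5][NH3+:3]`, where N3 bears three hydrogens and the plus charge, and B5 bears three hydrogens and the minus charge. What has to change? H3-N8 and H5-C9 form, H3-N3 and B5-H5 break, and C9-N8 drops to a single bond. You end with `BN` and the amine `CNCc1ccccc1Cl`.

Where do the structures of this step come from? The saddle point and the minima on both sides were optimised at B3LYP-D3(BJ)/def2-SVP, and every other level in this case is a single point on those geometries. That leaves you two questions. How high is the barrier at each level? And how far does each figure stand from the one at the geometry's own level?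

Unless something else is named, an energy here is an electronic energy at B3LYP-D3(BJ)/def2-SVP in the gas phase, and a barrier is counted from the separated molecules. The calculation gives a barrier of 5.8 kcal/mol in electronic energy above the separated molecules at B3LYP-D3(BJ)/def2-SVP in the gas phase. Change the basis set on those same geometries and you have a barrier of 10.1 kcal/mol in electronic energy above the separated molecules at B3LYP-D3(BJ)/def2-TZVP//B3LYP-D3(BJ)/def2-SVP in the gas phase.

Now take a pair of levels that share another functional. One of them yields a barrier of 3.4 kcal/mol in electronic energy above the separated molecules at PBE0-D3(BJ)/def2-SVP//B3LYP-D3(BJ)/def2-SVP in the gas phase. Its partner with the other basis set yields a barrier of 6.9 kcal/mol in electronic energy above the separated molecules at PBE0-D3(BJ)/def2-TZVP//B3LYP-D3(BJ)/def2-SVP in the gas phase.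

Two levels remain, each with a functional of its own. The first of them has a barrier of 10.1 kcal/mol in electronic energy above the separated molecules at M06-2X/6-311+G(d,p)//B3LYP-D3(BJ)/def2-SVP in the gas phase. The last one has a barrier of 11.9 kcal/mol in electronic energy above the separated molecules at ωB97X-D/def2-TZVP//B3LYP-D3(BJ)/def2-SVP in the gas phase.

What about the two ends of the step? Start from the geometry's own level, with a reaction energy of -24.7 kcal/mol in electronic energy between the separate, relaxed molecules of the two sides at B3LYP-D3(BJ)/def2-SVP in the gas phase. The other levels, in the same sequence, begin with a reaction energy of -24.3 kcal/mol in electronic energy between the separate, relaxed molecules of the two sides at B3LYP-D3(BJ)/def2-TZVP//B3LYP-D3(BJ)/def2-SVP in the gas phase. The next pair has a reaction energy of -25.7 kcal/mol in electronic energy between the separate, relaxed molecules of the two sides at PBE0-D3(BJ)/def2-SVP//B3LYP-D3(BJ)/def2-SVP in the gas phase and a reaction energy of -25.1 kcal/mol in electronic energy between the separate, relaxed molecules of the two sides at PBE0-D3(BJ)/def2-TZVP//B3LYP-D3(BJ)/def2-SVP in the gas phase. The remaining two have a reaction energy of -28.6 kcal/mol in electronic energy between the separate, relaxed molecules of the two sides at M06-2X/6-311+G(d,p)//B3LYP-D3(BJ)/def2-SVP in the gas phase and a reaction energy of -27.2 kcal/mol in electronic energy between the separate, relaxed molecules of the two sides at ωB97X-D/def2-TZVP//B3LYP-D3(BJ)/def2-SVP in the gas phase.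

Back to the barrier, then: what is the shift at each level? Take them in the same sequence. Going from B3LYP-D3(BJ)/def2-SVP to B3LYP-D3(BJ)/def2-TZVP//B3LYP-D3(BJ)/def2-SVP, in electronic energy in the gas phase, raises the barrier, counted from the separated molecules, by 4.3 kcal/mol. For the next level, going from B3LYP-D3(BJ)/def2-SVP to PBE0-D3(BJ)/def2-SVP//B3LYP-D3(BJ)/def2-SVP, in electronic energy in the gas phase, lowers the barrier, counted from the separated molecules, by 2.4 kcal/mol. With its partner, going from B3LYP-D3(BJ)/def2-SVP to PBE0-D3(BJ)/def2-TZVP//B3LYP-D3(BJ)/def2-SVP, in electronic energy in the gas phase, raises the barrier, counted from the separated molecules, by 1.1 kcal/mol. Then, going from B3LYP-D3(BJ)/def2-SVP to M06-2X/6-311+G(d,p)//B3LYP-D3(BJ)/def2-SVP, in electronic energy in the gas phase, raises the barrier, counted from the separated molecules, by 4.3 kcal/mol. Finally, going from B3LYP-D3(BJ)/def2-SVP to ωB97X-D/def2-TZVP//B3LYP-D3(BJ)/def2-SVP, in electronic energy in the gas phase, raises the barrier, counted from the separated molecules, by 6.1 kcal/mol.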